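`C=C/C=C/[c:3]1o[cH:8][cH:4][cH:1]1.NC(=O)[CH:6]=[CH2:5]`

The ring of reacting atoms has six members, C3, C1, C4, C8, C6 and C5, and it belongs to the step `C=C/C=C/[c:3]1o[cH:8][cH:4][cH:1]1.NC(=O)[CH:6]=[CH2:5]>>C=C/C=C/[C@@:3]12O[C@@H:8]([CH:4]=[CH:1]1)[C@H:6](C(N)=O)[CH2:5]2`. The step drawn here, read from left to right, is a Diels-Alder reaction. Read from the structures, C3-C5 and C8-C6 form, and C5-C6 drops to a single bond. C3 carries the butadienyl chain and C6 the carbamoyl group. Inside the oxygen-bearing ring, C3-C1 and C4-C8 drop to single bonds, while C1-C4 rises to a double bond, and in the product an oxygen bridge joins C3 and C8. The transition state is exo, with the amide carbonyl group s-cis to the reacting C5-C6 double bond. How high is the barrier of this saddle point? Which number stands for it once the kind of energy, the level or the medium is changed?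

Unless something else is named, barriers are counted from the separated molecules and given in electronic energy, in the gas phase, at ωB97M-V/def2-TZVP//B3LYP-D3(BJ)/def2-SVP. On that footing the calculation gives a barrier of 20.8 kcal/mol at ωB97M-V/def2-TZVP//B3LYP-D3(BJ)/def2-SVP in the gas phase, in electronic energy, above the separated molecules. Zero-point energy comes first, and the step then shows a barrier of 22.0 kcal/mol at ωB97M-V/def2-TZVP//B3LYP-D3(BJ)/def2-SVP in the gas phase, in electronic energy with zero-point energy, above the separated molecules. Enthalpy brings a barrier of 21.3 kcal/mol at ωB97M-V/def2-TZVP//B3LYP-D3(BJ)/def2-SVP in the gas phase, in enthalpy, above the separated molecules. Free energy brings a barrier of 35.2 kcal/mol at ωB97M-V/def2-TZVP//B3LYP-D3(BJ)/def2-SVP in the gas phase, in free energy (harmonic, 1 atm), above the separated molecules. In the treatment of low modes after Grimme, each vibration's entropy lies between that of a harmonic oscillator and that of a free rotor, closer to the rotor the softer the vibration, while zero-point energy and enthalpy stay harmonic. That treatment gives a barrier of 36.0 kcal/mol at ωB97M-V/def2-TZVP//B3LYP-D3(BJ)/def2-SVP in the gas phase, in free energy (low modes after Grimme, 1 atm), above the separated molecules. The standard state is the remaining choice. The harmonic free energy then comes to a barrier of 33.3 kcal/mol at ωB97M-V/def2-TZVP//B3LYP-D3(BJ)/def2-SVP in the gas phase, in free energy (harmonic, 1 M), above the separated molecules. The low-mode counterpart stands at a barrier of 34.1 kcal/mol at ωB97M-V/def2-TZVP//B3LYP-D3(BJ)/def2-SVP in the gas phase, in free energy (low modes after Grimme, 1 M), above the separated molecules.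

Other levels, on the same geometries, come next. One set of structures, the saddle point and the minima on both sides as optimised at B3LYP-D3(BJ)/def2-SVP, gives a barrier in electronic energy above the separated molecules in the gas phase of 20.1 kcal/mol at B3LYP-D3(BJ)/def2-SVP, 24.0 kcal/mol at B3LYP-D3(BJ)/def2-TZVP, 15.4 kcal/mol at PBE0-D3(BJ)/def2-SVP, 20.1 kcal/mol at ωB97X-D/def2-SVP and 20.8 kcal/mol at ωB97M-V/def2-TZVP. Each shift against the level of the geometry can be named. With B3LYP-D3(BJ)/def2-SVP as the reference, B3LYP-D3(BJ)/def2-TZVP//B3LYP-D3(BJ)/def2-SVP gives a barrier, counted from the separated molecules, that is 3.9 kcal/mol higher, in electronic energy in the gas phase. With B3LYP-D3(BJ)/def2-SVP as the reference, PBE0-D3(BJ)/def2-SVP//B3LYP-D3(BJ)/def2-SVP gives a barrier, counted from the separated molecules, that is 4.7 kcal/mol lower, in electronic energy in the gas phase. From B3LYP-D3(BJ)/def2-SVP to ωB97X-D/def2-SVP//B3LYP-D3(BJ)/def2-SVP the barrier, counted from the separated molecules, moves by 0.0 kcal/mol: the two values count as about the same; both barriers are in electronic energy in the gas phase.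

Two solvents, each in two continuum models, come last. At B3LYP-D3(BJ)/def2-SVP, in electronic energy, a conductor-like polarizable continuum model of acetonitrile in place of the gas phase moves the barrier, counted from the separated molecules, by 0.4 kcal/mol: the two values count as about the same; at B3LYP-D3(BJ)/def2-SVP, in electronic energy, the SMD (solvation model based on density) continuum model of acetonitrile in place of the gas phase moves the barrier, counted from the separated molecules, by 0.5 kcal/mol: the two values count as about the same. At B3LYP-D3(BJ)/def2-SVP, in electronic energy, a conductor-like polarizable continuum model of toluene in place of the gas phase moves the barrier, counted from the separated molecules, by 0.3 kcal/mol: the two values count as about the same; at B3LYP-D3(BJ)/def2-SVP, in electronic energy, the SMD (solvation model based on density) continuum model of toluene in place of the gas phase moves the barrier, counted from the separated molecules, by 0.8 kcal/mol: the two values count as about the same.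

Where does the step lead? The step has a -3.6 kcal/mol reaction energy at ωB97M-V/def2-TZVP//B3LYP-D3(BJ)/def2-SVP in the gas phase, in electronic energy, between the minima at the two ends of the path. The path shows a 5.9 kcal/mol reaction energy at B3LYP-D3(BJ)/def2-SVP in the gas phase, in electronic energy, between the minima at the two ends of the path.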